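For the step `[RhH:1]<-1(<-[C-]#[O+])(<-[CH2:5]=[CH:3]1[C@]1(C)[C@H](C[C@@H](C2COC(C)(C)[C@@H](O)CC=2)CC1)C(C)=C)(<-[C-:4]#[O+])<-[P](C(C)C)(C(C)C)C(C)C>>[Rh:1](<-[C-]#[O+])(<-[P](C(C)C)(C(C)C)C(C)C)(<-[C-:4]#[O+])[C@H:3]([CH3:5])[C@]1(CC[C@@H](C[C@@H]1C(=C)C)C1=CC[C@@H](C(OC1)(C)C)O)C`, as drawn, C5-H1 forms, and Rh1-H1 and Rh1-C5 break. The drawing shows an insertion of an alkene into a rhodium-hydrogen bond that gives the branched alkyl. At the start Rh1 holds triisopropylphosphine and two carbon monoxide ligands, together with H1 and the alkene, which holds the metal side-on through C3 and C5. C5 is the terminal alkene carbon, while C3 is attached to a quaternary ring carbon bearing a methyl group. An isopropenyl group sits on the adjacent ring carbon, and a further ring position carries an oxygen-containing ring with a hydroxyl group. At the start the alkene lies across the line from Rh1 to H1, so its turn is part of the climb. The neural network potential OrbMol v2 gave both energies and geometries.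

The forecaster had seen the drawing, the type of step and a note on the start, and no number. It took the start for a crowded neutral hydride and judged that turning the alkene about its bond to the metal would cost energy, for the metal gave electrons back to the alkene best in its original plane, and the turn pushed the large substituent towards the carbonyls and the phosphine. It placed rhodium on C3 at the saddle, beside a fully substituted carbon and near the phosphine, and for that reason it set the barrier above that of a simple terminal alkene. Hydrogen migration on rhodium struck it as an early-to-middle event, with the metal-hydrogen bond stretched only slightly and the new carbon-hydrogen distance still long. For the product it pictured an alkyl helped by a weak contact from a nearby carbon-hydrogen bond. The new bond pulled the step downhill, it reasoned, but the lost back-bonding and the crowding at C3 pushed the other way, leaving the step almost thermoneutral and slightly uphill.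

OrbMol v2 approximates ωB97M-V/def2-TZVPD, and a small network trained at that level on like steps corrected its electronic energies. The electronic energies include no zero-point energy, and a hydrogen moves in this step. The zero is the first minimum, with gas-phase electronic energy. The insertion takes a climb of 15.8 kcal/mol to the saddle point. The path started from a single initial conformer. The guess for the barrier, 14.0 kcal/mol, lay 1.8 kcal/mol too low. The step ends 2.9 kcal/mol above its start. On the end minus the start the forecaster said 1.0 kcal/mol, which is 1.9 kcal/mol too low.

C5-H1 is 1.58 Å at the top of the barrier and 1.10 Å in the final form. For C5-H1 at the transition state the guess stood at 1.70 Å, 0.12 Å too long. In the starting form Rh1-H1 is 1.55 Å, at the top of the barrier 1.61 Å. The guess of 1.63 Å for Rh1-H1 at the saddle turned out 0.02 Å too long. Rh1-C5 is 2.23 Å at the top of the barrier, and Rh1-C3 is 2.15 Å at the top of the barrier. At the top of the barrier the angle C3-Rh1-H1 comes to 76°, and at the top of the barrier the angle Rh1-H1-C5 comes to 89°. C3-C5 reads 1.43 Å at the top of the barrier, against 1.40 Å in the starting form and 1.54 Å in the final form. After the transfer, C5 is a methyl group on C3, and C3 holds the metal through a single bond. In the starting form Rh1-C4 is 1.92 Å, at the top of the barrier 1.96 Å. Forms with the ligands rearranged were not computed. The other steps of the cycle were not computed.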